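`C=C[N:5]=[N+:4]=[N-:3].COC(=O)C[C:8]#[CH:7]`

How does the barrier of this azide and alkyne ring closure change when only the group on N5 is swapped, and what else changes from member to member along with it?

Let us start with the drawing, taking the vinyl member as our example: `C=C[N:5]=[N+:4]=[N-:3].COC(=O)C[C:8]#[CH:7]>>C=C[n:5]1[n:4][n:3][c:8](CC(=O)OC)[cH:7]1`. The three nitrogens N5, N4 and N3 form the azide chain, and the group that varies sits directly on N5, the end nitrogen that is joined to C7 in the product. The partner is the same in all six members, `[CH:7]#[C:8]CC(=O)OC`. Its C7 carries a hydrogen, while C8 carries a methylene that leads on to the ester group. That methylene stands next to a reacting atom, and the ester group lies one carbon beyond it.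

Two bonds form in every member, N5-C7 and N3-C8, and they close a ring of five atoms: N5, N4, N3, C8 and C7. No bond breaks as drawn. C7-C8 is a triple bond in the alkyne, and in the product it is a bond of the ring.

Everything that varies sits on N5, so let us sort the six by the atom bonded to it. In `C=C[N:5]=[N+:4]=[N-:3]` that atom is a carbon of a carbon-carbon double bond, and the vinyl member stands alone in this. In the other five it is a carbon with single bonds only. Four of them have a methylene on N5: `CC[N:5]=[N+:4]=[N-:3]`, `COC[N:5]=[N+:4]=[N-:3]`, `C=CC[N:5]=[N+:4]=[N-:3]` and `N#CC[N:5]=[N+:4]=[N-:3]`. In that order, the methylene bears a methyl group, a methoxy group, the double bond of the allyl group and a cyano group. The isopropyl member, `CC(C)[N:5]=[N+:4]=[N-:3]`, has on N5 a carbon with two methyl groups and a hydrogen.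

Three questions are open now. How high is each barrier? How far have the new bonds come at the top of the climb? What happens at N5 itself from member to member?

For the energies, the level is ωB97M-V/def2-TZVP//B3LYP-D3(BJ)/def2-SVP in the gas phase, the energies are given in electronic energy and a barrier is counted from the separated molecules, unless something else is named. Vinyl and ethyl have two carbons each, joined by a double bond in one and by a single bond in the other. In the calculation, the barrier in electronic energy above the separated molecules at ωB97M-V/def2-TZVP//B3LYP-D3(BJ)/def2-SVP in the gas phase for the vinyl member, 20.4 kcal/mol, is higher than that for the ethyl member, 19.3 kcal/mol. The allyl and isopropyl groups have three carbons each, and the barrier in electronic energy above the separated molecules at ωB97M-V/def2-TZVP//B3LYP-D3(BJ)/def2-SVP in the gas phase for the allyl member, 19.4 kcal/mol, and that for the isopropyl member, 19.5 kcal/mol, are about the same. The two remaining groups each contain a heteroatom, nitrogen in cyanomethyl and oxygen in methoxymethyl. Computed for the first of this pair is a barrier for the cyanomethyl member of 19.1 kcal/mol in electronic energy above the separated molecules at ωB97M-V/def2-TZVP//B3LYP-D3(BJ)/def2-SVP in the gas phase. The lowest barrier in electronic energy above the separated molecules at ωB97M-V/def2-TZVP//B3LYP-D3(BJ)/def2-SVP in the gas phase in the series is 18.0 kcal/mol, for the methoxymethyl member. The six values span a range of 2.4 kcal/mol between the lowest and the highest value of the barrier in electronic energy above the separated molecules at ωB97M-V/def2-TZVP//B3LYP-D3(BJ)/def2-SVP in the gas phase in the series.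

Now the transition state itself. For what comes next, charges are IAO charges and bond orders are Wiberg bond orders in the IAO basis, at B3LYP-D3(BJ)/def2-SVP. Where on the path does it lie? The transition state is early in all six members.

Which of the two new bonds has come further? Take the vinyl member: N5-C7 has covered 22% of the way to its product bond order at the transition state of the vinyl member, and N3-C8 has covered 22% of the way to its product bond order. N3-C8 and N5-C7 are about equally far along at the transition state of the vinyl member. Take the methoxymethyl member next: N5-C7 has covered 24% of the way to its product bond order at the transition state of the methoxymethyl member, and N3-C8 has covered 22% of the way to its product bond order. At the transition state of the methoxymethyl member, N5-C7 and N3-C8 are about equally far along.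

How long is the forming N3-C8 contact in each member? The optimised structures show an N3-C8 distance of 2.17 Å at the transition state of the vinyl member and an N3-C8 distance of 2.20 Å at the transition state of the cyanomethyl member. Beside these stand an N3-C8 distance of 2.21 Å at the transition state of the methoxymethyl member and an N3-C8 distance of 2.21 Å at the transition state of the allyl member. With them go an N3-C8 distance of 2.23 Å at the transition state of the ethyl member and an N3-C8 distance of 2.23 Å at the transition state of the isopropyl member.

Finally, we come to the atom that carries the group. What charge does N5 bear in each member? Set side by side, in rising order of the charge on N5 at the transition state: the methoxymethyl member, -0.22 e, and the cyanomethyl member, -0.21 e, and the allyl member, -0.20 e, and the ethyl member, -0.20 e, and the isopropyl member, -0.20 e, about the same; the vinyl member, -0.17 e.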